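`COC(=O)[C:1]1=[CH:9][C@H:2]2[C@@H](C(=O)C(F)(F)F)C[C@@H:8]1[O:6][C:7]2=O`

The bonds that matter are C2-C7 and C8-O6, in this reaction: `COC(=O)[C:1]1=[CH:9][C@H:2]2[C@@H](C(=O)C(F)(F)F)C[C@@H:8]1[O:6][C:7]2=O>>COC(=O)[C:1]1=[CH:8]C[C@H](C(=O)C(F)(F)F)[CH:2]=[CH:9]1.O=[C:7]=[O:6]`. The step drawn here, read from left to right, is a retro-Diels-Alder loss of carbon dioxide from the bicyclic adduct of a 2-pyrone and an alkene.

On the left stands one molecule, `COC(=O)[C:1]1=[CH:9][C@@H:2]2[C:7](=O)[O:6][C@H:8]1C[C@@H]2C(=O)C(F)(F)F`. Its six-membered carbon ring runs through C1, C9, C2, a carbon bearing the trifluoroacetyl group, a methylene carbon and C8. C2 and C8 are the bridgeheads, and a lactone bridge of two atoms spans them: C2 is bonded to the carbonyl carbon C7, C7 to the ring oxygen O6, and O6 to C8. The six-membered carbon ring has one carbon-carbon double bond, between C1 and C9.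

On the right stand two molecules: `COC(=O)C1=CC[C@H](C(=O)C(F)(F)F)C=C1`, a six-membered carbon ring with two carbon-carbon double bonds, and `O=C=O`, which is carbon dioxide.

Now the changes, atom by atom. C2-C7 breaks, and C8-O6 breaks. That frees the bridge, and C7 and O6 leave with the carbonyl oxygen of C7 as carbon dioxide. O6-C7 rises to a double bond. In the carbon ring, C2-C9 rises to a double bond, C1-C8 rises to a double bond, and C9-C1 drops to a single bond. The ring keeps all six of its carbons, and the two new double bonds on the right are linked through C9-C1.

Next, what the reacting atoms carry. C1 bears the methyl ester group, on the left and on the right, and it has no hydrogen. On the right, C1 is an inner carbon of the diene. C9, C2 and C8 each bear one hydrogen. C7 bears its carbonyl oxygen and is otherwise bonded to O6 and C2. The trifluoroacetyl group stands on the ring carbon next to C2, and that carbon keeps its hydrogen and stays saturated on the right. The methylene carbon stands between that carbon and C8. All three molecules are neutral.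

A bond's progress is the share made of its change in Wiberg bond order from end to end of the path; the energies, electronic, in the gas phase, at B3LYP-D3(BJ)/def2-SVP, count from the minimum at the reactant end of the path. 31.2 kcal/mol is the barrier, -8.6 kcal/mol the reaction energy. The saddle point has C2-C7 at 1.84 Å (bond order 0.54) and C8-O6 at 2.14 Å (bond order 0.28). At the saddle point the two breaking bonds have come 55% of their way on the mean; its class, 246 steps computed alike, has a median of 54%, with eight of ten from 53% to 55%: this step lies at the upper edge of that span, within a point of its end. Halved at the median of their reaction energies, -9.5 kcal/mol, these steps show a median of 54% at the saddle points of the more downhill half and of 54% in the other half: within a point of each other: in this class the two halves do not part; this step is of the less downhill half. Three classes, computed alike and ordered by their median reaction energies, each with that median and, behind it, the median of how far the bonds have come at its saddle points: 78 steps of the kind a Diels-Alder reaction with an alkyne as the dienophile: -54.9 kcal/mol, 29%; this step's own class, 246 steps: -9.5 kcal/mol, 54%; 227 steps of the kind a loss of carbon monoxide from a pyrrole-2,3-dione to an imidoylketene: +38.0 kcal/mol, 74%. In 0 of every 100 steps of this step's class the bond that stands in C2-C7's place is further along at the saddle point than the one in C8-O6's, in 100 the other way round; in 0 the two are level or no call can be made; in this step C8-O6 is the further along. A next step of this step's class has one point to allow for around the class's median: eight of ten or more of its steps keep within that. At the more reliable ωB97M-V/def2-TZVP the median reaction energy for the loss of carbon monoxide from a pyrrole-2,3-dione to an imidoylketene would be about +29 kcal/mol in place of +38.0 kcal/mol.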